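`C[N:1]=[C:7]=Nc1cc(F)cc(F)c1.C[C:2](=[O:4])[OH:3]`

The carbodiimide carries two different groups on its nitrogen atoms: N1 bears a methyl group, and the other nitrogen bears a phenyl ring with two fluorine atoms. C7 stands between these two nitrogens, with a double bond drawn to each, and holds no other substituent. In the acid, C2 bears a methyl group, the doubly bonded O4 and the hydroxyl oxygen O3, and O3 holds H3. The reaction as drawn is `C[N:1]=[C:7]=Nc1cc(F)cc(F)c1.C[C:2](=[O:4])[OH:3]>>C[NH:1]/[C:7](=N/c1cc(F)cc(F)c1)[O:4][C:2](C)=[O:3]`. As drawn, from left to right, this step is an addition of a carboxylic acid to a carbodiimide over a ring of six, giving the O-acylisourea.

In the drawn product, C7 keeps its double bond to the nitrogen of the aryl group and carries N1 and O4 as singly bonded neighbours, and N1 bears the former H3 and the methyl group. Two bonds form, N1-H3 and C7-O4, and one breaks, O3-H3. N1-C7 drops to a single bond, O4-C2 drops to a single bond, and C2-O3 rises to a double bond. Read around, the reacting atoms run N1, C7, O4, C2, O3 and H3. The carbonyl oxygen O4 thus ends on C7, and H3 ends on N1. What the drawing leaves open is where on the path the transition state lies, how high it stands, and whether the bonds change together or one after the other.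

In what comes, by bond order is meant the Wiberg bond order in the IAO basis. Barriers are counted from the complex of the two partners; unless something else is named they are given in electronic energy, in the gas phase, at B3LYP-D3(BJ)/def2-SVP.

The atoms to watch along the path are H3, on its way from O3 to N1, and the pair C7 and O4. 3% into the stretch of the path in which the bonds change, the electronic energy at B3LYP-D3(BJ)/def2-SVP in the gas phase stands at 5.1 kcal/mol above the complex of the two partners; N1-H3 is 1.69 Å long (bond order 0.16), C7-O4 is 2.48 Å long (0.04), O3-H3 is 1.01 Å long (0.69).

Where does the transition state lie? The transition state comes at 41% of the stretch of the path in which the bonds change. How far have the bond changes come there? Judged by how far the bond changes have come at the transition state, 44% on average (under 40% early, over 60% late), the transition state is central; the per cent of the stretch says where it lies on the way, which is another measure. How high does it stand? In the calculation the climb comes to a 14.9 kcal/mol barrier in electronic energy above the complex of the two partners at B3LYP-D3(BJ)/def2-SVP in the gas phase. Beside it stands a 17.5 kcal/mol barrier in electronic energy above the complex of the two partners at ωB97M-V/def2-TZVP//B3LYP-D3(BJ)/def2-SVP in the gas phase.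

Do O3-H3 and N1-H3 change together, or one after the other? Along the path O3-H3 and N1-H3 change together, and O3-H3 and N1-H3 are about equally far along at the transition state. And where does C7-O4 stand against them at the transition state? At the transition state, N1-H3 is further along than C7-O4, and at the transition state, O3-H3 is further along than C7-O4. The path has a single stage.

The same three bonds, N1-H3, C7-O4 and O3-H3, are to be read once more. 97% into the stretch of the path in which the bonds change, the electronic energy at B3LYP-D3(BJ)/def2-SVP in the gas phase stands at 3.8 kcal/mol below the complex of the two partners; N1-H3 is 1.02 Å long (bond order 0.80), C7-O4 is 1.45 Å long (0.88), O3-H3 is 1.69 Å long (0.09). The point at 97% of that stretch is not the path's end: its energy stands 5.5 kcal/mol above the minimum at the product end of the path. The calculation gives a -9.3 kcal/mol reaction energy in electronic energy between the minima at the two ends of the path at B3LYP-D3(BJ)/def2-SVP in the gas phase.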